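Two bonds have to form in `CS/C=[C:8](\[NH+:9]1CCCC1)[O-:7].[OH2:4]>>CS/C=[C:8](\[N:9]1CCCC1)[OH:7].[OH2:4]`, H9-O4 and O7-H4, and two have to break, H9-N9 and O4-H4. Look at the left side. N9 belongs to a five-membered ring and carries H9 and a positive charge, while O7 on C8 carries a negative charge. The water oxygen O4 takes H9 from N9 and gives H4 to O7 in the same step. On the right, N9 is neutral, O7 carries the former H4, and O4 holds the former H9 in a new water molecule. The step drawn here, read from left to right, is a proton transfer step of an addition of a nitrogen nucleophile to a heterocumulene (the proton moves in the zwitterion over one relay molecule).

How high is the barrier for that move? And what do you mean by "the barrier", when one saddle point can be quoted in several ways? Which kind of energy do you take, and where does your count begin?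

Start with the convention: unless something else is named, barriers are counted from the separated molecules and given in electronic energy, in a conductor-like polarizable continuum model of water, at ωB97M-V/def2-TZVP//B3LYP-D3(BJ)/ma-def2-SVP (with p functions on hydrogen); the geometries were optimised in that medium too. For this step the calculation gives a 9.1 kcal/mol barrier at ωB97M-V/def2-TZVP//B3LYP-D3(BJ)/ma-def2-SVP (with p functions on hydrogen) in a conductor-like polarizable continuum model of water, in electronic energy, above the separated molecules.

What about zero-point energy? You get an 8.0 kcal/mol barrier at ωB97M-V/def2-TZVP//B3LYP-D3(BJ)/ma-def2-SVP (with p functions on hydrogen) in a conductor-like polarizable continuum model of water, in electronic energy with zero-point energy, above the separated molecules. And enthalpy? Here you have a 6.6 kcal/mol barrier at ωB97M-V/def2-TZVP//B3LYP-D3(BJ)/ma-def2-SVP (with p functions on hydrogen) in a conductor-like polarizable continuum model of water, in enthalpy, above the separated molecules. And free energy? You now meet an 18.5 kcal/mol barrier at ωB97M-V/def2-TZVP//B3LYP-D3(BJ)/ma-def2-SVP (with p functions on hydrogen) in a conductor-like polarizable continuum model of water, in free energy (harmonic, 1 atm), above the separated molecules. Swap the treatment of the low modes and you read an 18.3 kcal/mol barrier at ωB97M-V/def2-TZVP//B3LYP-D3(BJ)/ma-def2-SVP (with p functions on hydrogen) in a conductor-like polarizable continuum model of water, in free energy (low modes after Grimme, 1 atm), above the separated molecules.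

The standard state is the reference concentration or pressure at which each dissolved species is taken to stand when its free energy is quoted. Keep the harmonic modes, change the standard state, and you have a 16.6 kcal/mol barrier at ωB97M-V/def2-TZVP//B3LYP-D3(BJ)/ma-def2-SVP (with p functions on hydrogen) in a conductor-like polarizable continuum model of water, in free energy (harmonic, 1 M), above the separated molecules. Do the same with the low modes treated as before and you have a 16.4 kcal/mol barrier at ωB97M-V/def2-TZVP//B3LYP-D3(BJ)/ma-def2-SVP (with p functions on hydrogen) in a conductor-like polarizable continuum model of water, in free energy (low modes after Grimme, 1 M), above the separated molecules.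

Where else can you begin the count? The two partners also meet in a complex, and the count can start there. From that complex you find a 10.6 kcal/mol barrier at ωB97M-V/def2-TZVP//B3LYP-D3(BJ)/ma-def2-SVP (with p functions on hydrogen) in a conductor-like polarizable continuum model of water, in electronic energy, above the complex of the two partners. In free energy, the same zero gives an 8.1 kcal/mol barrier at ωB97M-V/def2-TZVP//B3LYP-D3(BJ)/ma-def2-SVP (with p functions on hydrogen) in a conductor-like polarizable continuum model of water, in free energy (low modes after Grimme, 1 M), above the complex of the two partners.

How far apart do the two zeros lie? Counted from the complex of the two partners the barrier in electronic energy at B3LYP-D3(BJ)/ma-def2-SVP (with p functions on hydrogen) in a conductor-like polarizable continuum model of water is 2.1 kcal/mol higher than counted from the separated molecules. The depth of the complex is no sharp number here: in a double-zeta basis close partners borrow each other's basis functions, and that lowers both the complex and the transition state by a few kcal/mol against the separated molecules.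

Where does the step lead? The path has a reaction energy of 1.3 kcal/mol at B3LYP-D3(BJ)/ma-def2-SVP (with p functions on hydrogen) in a conductor-like polarizable continuum model of water, in electronic energy, between the minima at the two ends of the path. It also has a reaction energy of 0.1 kcal/mol at ωB97M-V/def2-TZVP//B3LYP-D3(BJ)/ma-def2-SVP (with p functions on hydrogen) in a conductor-like polarizable continuum model of water, in electronic energy, between the minima at the two ends of the path.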